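In `CC[C:3]#[N+:5][CH2-:6].CN(C)C(=O)[C:8]#[N:2]>>CC[C:3]1=[N:5][CH2:6][N:2]=[C:8]1C(=O)N(C)C`, C3-C8 and C6-N2 are the bonds that have to be made, and what has to be broken is one bond of each carbon-nitrogen triple bond, with no pair of atoms coming apart. As drawn, from left to right, this step is a 1,3-dipolar cycloaddition of a nitrile ylide to a nitrile.

The ylide `[CH2-:6][N+:5]#[C:3]CC` has a three-atom unit of C3, N5 and C6, with an ethyl group on C3. N5 carries the formal positive charge, and C6, a methylene end with two hydrogens, carries the formal negative charge. The nitrile `CN(C)C(=O)[C:8]#[N:2]` holds the cyano group, C8 and N2, and C8 bears the carbonyl carbon of a dimethylamide group. The product `CC[C:3]1=[N:5][CH2:6][N:2]=[C:8]1C(=O)N(C)C` is one molecule with a five-membered ring of C3, N5, C6, N2 and C8, and it has no formal charges. In it, C3-C8 joins the carbon with the ethyl group to the carbon with the amide group, and C6-N2 joins the methylene end to the former cyano nitrogen. C8-N2, triple in the nitrile, is a double bond in the product, and the ylide's own triple bond is a double bond in the ring. Neither C3 nor C8 bears a hydrogen.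

The comparison is of electronic energies in the gas phase; by reaction energy is meant the difference between the separate, relaxed molecules of the two sides; both levels are run on one set of geometries, from B3LYP-D3(BJ)/def2-SVP. The reaction energy of this step is -66.4 kcal/mol at B3LYP-D3(BJ)/def2-SVP, -59.9 kcal/mol at B3LYP-D3(BJ)/def2-TZVP, a shift of +6.5 kcal/mol. In this class, with 39 steps counted, shifts run from +5.2 kcal/mol to +6.6 kcal/mol in eight cases of ten, with a median of +6.0 kcal/mol; among those counted, this step lies inside that span. As to a further step of the class, add 6.0 kcal/mol to the value at B3LYP-D3(BJ)/def2-SVP, and the result estimates that step's reaction energy at B3LYP-D3(BJ)/def2-TZVP, give or take 0.8 kcal/mol, that span's farthest reach from its median; the margin tells how well the one level can stand in for the other in this class, not how accurate either is. On this step: -66.4 kcal/mol plus 6.0 kcal/mol gives -60.4 kcal/mol; the calculation at B3LYP-D3(BJ)/def2-TZVP has -59.9 kcal/mol, 0.5 kcal/mol away, inside the margin. On the same geometries the more reliable ωB97M-V/def2-TZVP gives this step a reaction energy of -69.3 kcal/mol.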